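Which groups sit at the reacting atoms of `C[C:1]#[N+:2][N-:4]/[CH:3]=[C:5](/F)[CH3:6]>>C/[CH:1]=[N:2]/[N:4]=[CH:3]\[C:5](F)=[CH2:6]`?

C1 carries a methyl group, and C6 is itself a methyl carbon with H6 on it. C6 stands on C5, and C5 also bears the fluorine.

As drawn, from left to right, this step is a [1,6] shift of hydrogen from a methyl group, cis to the dipole on the far carbon of the vinyl group, to the nitrile carbon of an N-vinyl nitrile imine, giving an azine.

This shift is one of two rival steps of this nitrile imine, and this calculation does not show it to beat the other, ring closure to a 4H-pyrazole.

What is each molecule? `C[C:1]#[N+:2][N-:4]/[CH:3]=[C:5](\[CH3:6])F` is the nitrile imine: C1 is triple-bonded to N2, N2 carries a positive formal charge, N4 carries a negative one, and C3 is double-bonded to C5. `C=C(F)/C=N\N=C\C` is the azine, an uncharged open chain.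

Which bonds are new on the product side, and which are gone? The H6-C1 bond is new, and the H6-C6 bond is gone.

What becomes of the bonds between the heavy atoms? C6-C5 rises to a double bond, which leaves C6 as a methylene end. C3-N4 rises to a double bond as well. C5-C3 drops to a single bond, and N2-C1 goes from a triple to a double bond.

Geometries, harmonic frequencies and energies are all computed at B3LYP-D3(BJ)/def2-SVP in the gas phase; in this class one molecule becomes another; for both reaction energies the reactant side's energy is taken off the product side's: a difference between the reactant and the product, each at its lowest located minimum; 298.15 K, every species an ideal gas at 1 atm; the entropy term means minus the temperature times the entropy of the product side less that of the reactant side, so lost entropy shows as a plus.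

This step's reaction energy is -18.4 kcal/mol in electronic energy and -17.2 kcal/mol in free energy: a correction of +1.2 kcal/mol.

By itself the entropy term is +1.2 kcal/mol: no molecule is gained or lost, so almost none of the free motion becomes vibration, or vibration free motion.

Across all classes, over 17,607 computed steps in which one molecule becomes another (none larger than 26 non-hydrogen atoms), the corrections centre on a median of +0.1 kcal/mol, with four in five between -1.6 kcal/mol and +3.1 kcal/mol; so the rule by the count of molecules reads, for a step of no known class: its electronic reaction energy unchanged, with 3.0 kcal/mol as the margin.

+1.4 kcal/mol is the median correction of 99 counted steps of this one class; four in five of them lie from +0.6 kcal/mol to +2.5 kcal/mol; this step's own correction lies inside that range.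

The class's rule gives a further step's reaction energy in free energy as its electronic reaction energy plus 1.4 kcal/mol, and its margin is 1.1 kcal/mol, and at least four in five of the counted corrections lie that near the median; what the margin covers is the correction's spread, not the error of a reaction energy; a class whose margin is over half of its median (1.1 kcal/mol on 1.4 kcal/mol) settles the correction's sign in four cases of five and leaves its size between +0.6 kcal/mol and +2.5 kcal/mol: the sign carries over, the amount does not.

Here the rule by the count of molecules leaves -18.4 kcal/mol as it stands, and the calculation gives -17.2 kcal/mol: a gap of 1.2 kcal/mol, inside that rule's margin of 3.0 kcal/mol.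

The class's rule, worked likewise: -18.4 kcal/mol plus 1.4 kcal/mol gives -17.0 kcal/mol, and that lies 0.2 kcal/mol from the computed -17.2 kcal/mol, inside the class's margin of 1.1 kcal/mol; the nearer estimate is the class's.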